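`[N-:7]=[N+:2]=[O:3].C/[CH:8]=[CH:4]/CO`

Notes to self. The ring to hold in mind has five atoms, O3, N2, N7, C4 and C8, and it is the ring of the reacting atoms at the saddle point of `[N-:7]=[N+:2]=[O:3].C/[CH:8]=[CH:4]/CO>>C[C@H:8]1[O:3][N:2]=[N:7][C@@H:4]1CO`.

As drawn, from left to right, this step is a 1,3-dipolar cycloaddition of nitrous oxide to an alkene.

Reading the structures: in `[N-:7]=[N+:2]=[O:3]` the chain runs N7, N2, O3, with the plus charge on the central N2 and the minus charge on N7. In `C/[CH:8]=[CH:4]/CO` the double bond joins C8 and C4; C8 bears the methyl group and C4 the hydroxymethyl group. Two bonds form, O3-C8 and N7-C4. In `C[C@H:8]1[O:3][N:2]=[N:7][C@@H:4]1CO`, C8-C4 drops to a single bond and O3-N2 drops to a single bond, while each carbon keeps its group.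

What does it cost to reach that arrangement of atoms, and what does the whole step give back? How much do those two numbers depend on the level? The saddle point and the minima on both sides were optimised at B3LYP-D3(BJ)/def2-SVP, and every other level here is a single point on those geometries.

For the energies, the level is B3LYP-D3(BJ)/def2-SVP in the gas phase, the energies are given in electronic energy and a barrier is counted from the separated molecules, unless something else is named. The calculation starts from a barrier of 21.5 kcal/mol at B3LYP-D3(BJ)/def2-SVP in the gas phase, in electronic energy, above the separated molecules. The first single point leaves off the dispersion term and comes to a barrier of 26.6 kcal/mol at B3LYP/def2-SVP//B3LYP-D3(BJ)/def2-SVP in the gas phase, in electronic energy, above the separated molecules. The second changes the basis set and gives a barrier of 19.1 kcal/mol at B3LYP-D3(BJ)/6-31G(d)//B3LYP-D3(BJ)/def2-SVP in the gas phase, in electronic energy, above the separated molecules. The third takes another functional on the original basis set, with a barrier of 22.1 kcal/mol at PBE0-D3(BJ)/def2-SVP//B3LYP-D3(BJ)/def2-SVP in the gas phase, in electronic energy, above the separated molecules.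

Now the reaction energies, in the same sequence. The geometry's own level has a reaction energy of -11.1 kcal/mol at B3LYP-D3(BJ)/def2-SVP in the gas phase, in electronic energy, between the separate, relaxed molecules of the two sides. With the dispersion term left off, the entry is a reaction energy of -6.4 kcal/mol at B3LYP/def2-SVP//B3LYP-D3(BJ)/def2-SVP in the gas phase, in electronic energy, between the separate, relaxed molecules of the two sides. The changed basis set brings a reaction energy of -15.9 kcal/mol at B3LYP-D3(BJ)/6-31G(d)//B3LYP-D3(BJ)/def2-SVP in the gas phase, in electronic energy, between the separate, relaxed molecules of the two sides. The other functional brings a reaction energy of -15.8 kcal/mol at PBE0-D3(BJ)/def2-SVP//B3LYP-D3(BJ)/def2-SVP in the gas phase, in electronic energy, between the separate, relaxed molecules of the two sides.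

How far does each single point stand from the barrier at the geometry's own level? Dispersion comes up again here: at B3LYP-D3(BJ)/def2-SVP, in electronic energy, the D3(BJ) dispersion term lowers the barrier, counted from the separated molecules, by 5.1 kcal/mol. Next, the basis set: with B3LYP-D3(BJ)/def2-SVP as the reference, B3LYP-D3(BJ)/6-31G(d)//B3LYP-D3(BJ)/def2-SVP gives a barrier, counted from the separated molecules, that is 2.4 kcal/mol lower, in electronic energy in the gas phase. Then the other functional: with B3LYP-D3(BJ)/def2-SVP as the reference, PBE0-D3(BJ)/def2-SVP//B3LYP-D3(BJ)/def2-SVP moves the barrier, counted from the separated molecules, by no more than 0.6 kcal/mol, in electronic energy in the gas phase: the two values count as about the same.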